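`CC(=O)[CH:1]=[N+:4]=[N-:5].FC(F)[C:8]#[CH:9]>>CC(=O)[C@H:1]1[N:4]=[N:5][C:8](C(F)F)=[CH:9]1`

`O=S(=O)(c1ccccc1)[CH:1]=[N+:4]=[N-:5].FC(F)[C:8]#[CH:9]>>O=S(=O)(c1ccccc1)[C@H:1]1[N:4]=[N:5][C:8](C(F)F)=[CH:9]1`

As drawn, from left to right, either reaction is a 1,3-dipolar cycloaddition of a diazo compound to an alkyne.

One change between the two: the group on C1. In the acetyl member it is an acetyl group, joined to C1 through its carbonyl carbon, with a methyl on that carbon. In the phenylsulfonyl member it is a phenylsulfonyl group, joined to C1 through sulfur, which carries two oxygens and a phenyl ring. C1 gains a bond in the reaction, so the changed group sits directly on a reacting atom.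

Rest of the drawing, same for both. The diazo compound has one hydrogen on C1. C1 is double-bonded to N4, which has the formal positive charge, and N4 is joined to the terminal N5, which has the formal negative charge. The partner is a terminal alkyne: C9 carries hydrogen, C8 carries a difluoromethyl group.

Two bonds form: C1-C9 and N5-C8. No bond is drawn as breaking. C1-N4 drops to a single bond, and C9-C8 drops to a double bond.

Products: a five-membered ring of C1, N4, N5, C8 and C9, with a nitrogen-nitrogen double bond between N4 and N5 and a carbon-carbon double bond between C8 and C9. C1 is the ring's one saturated atom, a stereocentre carrying hydrogen and the acetyl or phenylsulfonyl group. The difluoromethyl group stays on C8, next to N5.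

The barriers are told in electronic energy, in the gas phase; the energies at both levels rest on the geometries optimised at B3LYP-D3(BJ)/def2-SVP; no lower barrier is named where the two lie within 1.0 kcal/mol; the zero of both barriers is the separated molecules.

For the acetyl member the barrier at B3LYP-D3(BJ)/def2-SVP is 11.8 kcal/mol, for the phenylsulfonyl member it is 7.9 kcal/mol; the gap is 3.9 kcal/mol, and the lower barrier is the phenylsulfonyl member's.

The acetyl member's barrier stands at 15.1 kcal/mol and the phenylsulfonyl member's at 14.3 kcal/mol at ωB97M-V/def2-TZVP: 0.8 kcal/mol apart, and so too close to call.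

The acetyl member's barrier moves by +3.3 kcal/mol from B3LYP-D3(BJ)/def2-SVP to ωB97M-V/def2-TZVP, the phenylsulfonyl member's by +6.4 kcal/mol; the phenylsulfonyl member's barrier less the acetyl member's makes a gap of -3.9 kcal/mol before the change and of -0.8 kcal/mol after, a move of 3.1 kcal/mol.

Among 327 counted pairs that 313 reactions of the class form, a barrier's move has a median size of 3.5 kcal/mol, a gap's move one of 0.4 kcal/mol, and eight of ten gaps move by no more than 1.1 kcal/mol; where the gap is called at B3LYP-D3(BJ)/def2-SVP, in 226 pairs, the order holds at ωB97M-V/def2-TZVP in 209, turns in 4 and is too close to call in 13; this pair is one of those counted.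

If a further pair of this class is in question, the gap at B3LYP-D3(BJ)/def2-SVP carries over to ωB97M-V/def2-TZVP as it is, within 1.1 kcal/mol in eight cases of ten; the barriers themselves move at least twice as far: 3.5 kcal/mol in the median against 0.4 kcal/mol; the 1.1 kcal/mol comes from the spread of the gaps' moves and holds nothing of the error of either level.

Here the gap moves by 3.1 kcal/mol and so lies beyond the 1.1 kcal/mol that eight of ten keep; the phenylsulfonyl member has the lower barrier at B3LYP-D3(BJ)/def2-SVP; at ωB97M-V/def2-TZVP the two are too close to call.

How often such an estimate holds was counted on some computed cases of the class; for further cases it may hold less often.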